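`CC(C)(C)/[CH:7]=[CH:4]/[CH2:9][N:3]=[N+:5]=[N-:6]>>CC(C)(C)[C@@H:7]([CH:4]=[CH2:9])[N:6]=[N+:5]=[N-:3]`

`c1ccc(/[CH:7]=[CH:4]/[CH2:9][N:3]=[N+:5]=[N-:6])nc1>>c1ccc([C@@H:7]([N:6]=[N+:5]=[N-:3])[CH:4]=[CH2:9])nc1`

The pair shown is made of two reactions of a single class: each time, from left to right as drawn, a [3,3]-sigmatropic shift of an allylic azide (Winstein rearrangement).

The tert-butyl member and the 2-pyridyl member share one reacting skeleton: the three-carbon chain C9, C4, C7 and the azide nitrogens N3, N5 and N6. On the left-hand side of each reaction, C9 is a methylene carbon that carries the azide through N3, N6 is the free end of the azide, and C4 and C7 are joined by a double bond. On the right-hand side, the azide is bound to C7 through N6, N3 is the free end, and C9 is the terminal methylene of a vinyl group on C7. The right-hand side has the N6-C7 bond, which the left-hand side lacks, and the N3-C9 bond is gone. C4-C7 drops to a single bond, and C9-C4 rises to a double bond. The one group that is changed is the one on C7: a tert-butyl group in the tert-butyl member, and in the 2-pyridyl member a 2-pyridyl group, bonded through the ring carbon next to the ring nitrogen. On both sides of each reaction, that group stands directly on C7, an atom whose bonds change.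

The structures of reactants and products were optimised once, at B3LYP-D3(BJ)/def2-SVP, and both levels use them; only the level changes; the reaction energies stay electronic and in the gas phase; lower means further towards the negative; at 1.0 kcal/mol or less apart, two reaction energies are too close to call; either member's reaction energy is a difference between the reactant and the product, each at its lowest located minimum: right-hand side less left-hand side. The tert-butyl member's reaction energy at B3LYP/def2-SVP amounts to 1.8 kcal/mol, the 2-pyridyl member's to 6.9 kcal/mol; the tert-butyl member's reaction energy is the lower of the two, by 5.1 kcal/mol. At B3LYP-D3(BJ)/def2-SVP the tert-butyl member shows a reaction energy of 0.1 kcal/mol, the 2-pyridyl member one of 5.5 kcal/mol: the tert-butyl member is lower in reaction energy by 5.4 kcal/mol. Run the 2-pyridyl member's reaction forwards and the tert-butyl member's backwards, on paper: the energy of that exchange is the 2-pyridyl member's reaction energy less the tert-butyl member's. Between B3LYP/def2-SVP and B3LYP-D3(BJ)/def2-SVP the shifts in reaction energy are -1.7 kcal/mol for the tert-butyl member, -1.4 kcal/mol for the 2-pyridyl member; the difference was +5.1 kcal/mol and becomes +5.4 kcal/mol: a change of 0.3 kcal/mol. For 107 counted pairs from 83 reactions of the class, one reaction energy shifts by 0.6 kcal/mol and a pair's difference by 0.4 kcal/mol (median sizes); in eight pairs out of ten the difference changes by 0.9 kcal/mol at most; a lower member is named at B3LYP/def2-SVP in 82 pairs; at B3LYP-D3(BJ)/def2-SVP that member stays lower in 78, gives way in 1, and the call is too close in 3; this pair was itself counted for the class. Given a further pair from this class, the difference at B3LYP-D3(BJ)/def2-SVP can be put equal to the one at B3LYP/def2-SVP, a rule that is off by 0.9 kcal/mol or less eight times out of ten; in 78 of the 82 ranked pairs the lower member stays the same; single reaction energies are shifted more, but less than twice as much: 0.6 kcal/mol against 0.4 kcal/mol in the median; agreement between the two settings is counted; the accuracy of either level is a separate matter. This pair's own difference changes by 0.3 kcal/mol between the two settings, within the rule's 0.9 kcal/mol; at B3LYP/def2-SVP as at B3LYP-D3(BJ)/def2-SVP, the lower reaction energy belongs to the tert-butyl member.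

How often such an estimate holds was counted on some computed cases of the class; for further cases it may hold less often.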